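`[CH:5]#[N+:7][NH-:1].C[C:2](C)=[CH:4]C1CCCC1>>C[C:2]1(C)[CH:5]=[N:7][NH:1][C@@H:4]1C1CCCC1`

`[CH:5]#[N+:7][NH-:1].COC(OC)[CH:4]=[C:2](C)C>>COC(OC)[C@H:4]1[NH:1][N:7]=[CH:5][C:2]1(C)C`

As drawn, from left to right, either reaction is a 1,3-dipolar cycloaddition of a nitrile imine to an alkene.

The cyclopentyl member and the dimethoxymethyl member start from the same three-atom partner, the parent nitrile imine. Its C5 carries one hydrogen and is triple-bonded to N7, which bears the formal plus charge; N7 is joined to N1, which carries one hydrogen and bears the formal minus charge. The other partner in each is an alkene. Its C2 carries two methyl groups and is double-bonded to C4, which carries one hydrogen and the group that varies. In both members two bonds form, C5-C2 and N1-C4. C5-N7 is drawn triple in the nitrile imine and double in the product, and C2-C4 is drawn double in the alkene and single in the product. The one change is the group on C4, a reacting atom that takes the new bond to N1. In the cyclopentyl member, that group is a saturated ring of five carbons, joined through one ring carbon. In the dimethoxymethyl member, it is a single carbon bearing one hydrogen and two methoxy groups. Each product is a pyrazoline, a ring of five atoms running C2, C4, N1, N7, C5, with the two methyl groups on C2 and a stereocentre drawn at C4.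

Electronic energy and the level B3LYP-D3(BJ)/def2-SVP apply to every barrier here; at 1.0 kcal/mol or less a gap counts as too close to call; for either member a barrier is the height above the separated molecules; both media use one set of geometries, optimised in the gas phase.

The cyclopentyl member comes to a barrier of 7.4 kcal/mol in the gas phase, the dimethoxymethyl member to one of 6.3 kcal/mol; the dimethoxymethyl member's is the lower by 1.1 kcal/mol.

In a conductor-like polarizable continuum model of toluene the barrier is 9.1 kcal/mol for the cyclopentyl member and 7.7 kcal/mol for the dimethoxymethyl member; the dimethoxymethyl member's is the lower by 1.4 kcal/mol.

Set against the gas phase, the conductor-like model of toluene moves the cyclopentyl member's barrier by +1.7 kcal/mol and the dimethoxymethyl member's by +1.4 kcal/mol; taken as the dimethoxymethyl member's barrier less the cyclopentyl member's, the gap is -1.1 kcal/mol in the gas phase and -1.4 kcal/mol in the conductor-like model of toluene, a move of 0.3 kcal/mol.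

Taking the counted pairs of the class together, 51 pairs of 66 reactions, a gap moves by 0.3 kcal/mol in the median where a barrier moves by 1.3 kcal/mol (sizes alone), and by 0.6 kcal/mol or less in eight pairs of ten; of the 34 pairs with a called gap in the gas phase the order is the same in the conductor-like model of toluene for 33, the other way round for none and too close to call for 1; this pair is one of those counted.

When a further pair of the class is taken up, what the gap is in the gas phase serves as the estimate in the conductor-like model of toluene, and eight of ten stay within 0.6 kcal/mol of that; a barrier by itself moves by 1.3 kcal/mol in the median, at least twice as far as a gap (0.3 kcal/mol); these numbers leave aside how near the continuum model comes to the truth.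

The gap of this pair moves by 0.3 kcal/mol, which lies within the 0.6 kcal/mol that covers eight cases of ten; the pair's order holds: the dimethoxymethyl member has the lower barrier in the gas phase and in the conductor-like model of toluene.

How often such an estimate holds was counted on some computed cases of the class; for further cases it may hold less often.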